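On seeing `c1coc([C:4]2=[CH:1][CH:6]=[CH:5][CH2:3][S:8]2)c1>>c1coc([C:4](=[S:8])/[CH:1]=[CH:6]\[CH:5]=[CH2:3])c1`, the forecaster thought of a ring unwinding into an open chain. As drawn, from left to right, this step is a six-electron ring opening of a 2H-thiopyran, in which the bond from sulfur to the saturated ring carbon breaks, to an open-chain thiocarbonyl compound with a cis middle double bond.

The drawing can be read directly. The ring holds six atoms: S8, C3, C5, C6, C1 and C4. C3 is the saturated carbon, joined to S8 and to C5. C4 carries the furyl ring and is joined to S8 and to C1. C5-C6 and C1-C4 are drawn double in the ring. Only one bond breaks, S8-C3. In the drawn product S8-C4 rises to a double bond, and C6-C1 and C3-C5 do the same, while C5-C6 and C1-C4 each drop to a single bond. The product is an open chain with C3 as a methylene end and S8 as a thiocarbonyl sulfur on C4. The furyl ring is drawn alike on both sides.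

The forecaster reasoned that the furyl ring would conjugate with the developing carbon-sulfur double bond. It expected this conjugation to lower the open form and the barrier only somewhat. The forecaster argued that the thioketone would remain a weak pi system, and it concluded that the open isomer should lie above the ring. An opening of that kind should place the transition state toward the product side. S8-C3 should then be already stretched there, with much of the conjugation of the chain developed. The forecaster concluded that the transition state would be late. It also guessed a definite height for the barrier and a definite length for S8-C3.

The calculation can now be taken item by item. It locates a saddle point with a single imaginary frequency of 281i cm-1, and the path runs in one stage. The first question concerns the breaking bond. The optimised structures have S8-C3 at 1.83 Å at the reactant end of the path and S8-C3 at 2.59 Å at the transition state. The forecast of 2.35 Å for S8-C3 came out 0.24 Å too short.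

How far have the electrons moved at that point? For this question, by bond order is meant the Wiberg bond order in the IAO basis, by charge the IAO charge, at B3LYP-D3(BJ)/def2-SVP. The atoms of the breaking bond carry charges, with a charge of 0.16 e on S8 at the reactant end of the path beside a charge of -0.09 e on S8 at the transition state. Its other atom shows a charge of -0.32 e on C3 at the reactant end of the path beside a charge of -0.21 e on C3 at the transition state. The saddle point has a bond order of 0.31 for S8-C3, and S8-C3 stands at 74% of its change in bond order. The bonds that end double in the open chain carry a bond order of 1.44 for S8-C4, a bond order of 1.57 for C3-C5 and a bond order of 1.50 for C6-C1. The bonds that end single carry a bond order of 1.31 for C5-C6 and a bond order of 1.28 for C1-C4. On the position of the saddle point along the path, the blind forecast that the transition state would be late holds: the transition state is late.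

Energies come next, and the setting, unless another is named: free energy (low modes after Grimme, 1 M), ωB97M-V/def2-TZVP//B3LYP-D3(BJ)/def2-SVP, the gas phase, with a barrier measured from the minimum at the reactant end of the path. Between ring and chain the calculation has a 24.2 kcal/mol reaction energy in free energy (low modes after Grimme, 1 M) between the minima at the two ends of the path at ωB97M-V/def2-TZVP//B3LYP-D3(BJ)/def2-SVP in the gas phase.

Does a surrounding medium shift the barrier? Going from the gas phase to a conductor-like polarizable continuum model of acetonitrile at B3LYP-D3(BJ)/def2-SVP, in electronic energy, moves the barrier, counted from the reactant at its lowest located minimum, by 0.3 kcal/mol: the two values count as about the same. Going from the gas phase to a conductor-like polarizable continuum model of toluene at B3LYP-D3(BJ)/def2-SVP, in electronic energy, moves the barrier, counted from the reactant at its lowest located minimum, by 0.1 kcal/mol: the two values count as about the same.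

How high is the climb itself? On the geometries optimised at B3LYP-D3(BJ)/def2-SVP, the saddle point's and those of the minima on both sides, the barrier in free energy (low modes after Grimme, 1 M) above the minimum at the reactant end of the path in the gas phase comes to 23.4 kcal/mol at B3LYP-D3(BJ)/def2-SVP, 22.9 kcal/mol at B3LYP-D3(BJ)/6-31G(d), 29.1 kcal/mol at M06-2X/6-311+G(d,p), 30.6 kcal/mol at ωB97X-D/def2-TZVP and 31.4 kcal/mol at ωB97M-V/def2-TZVP. The blind forecast of 30.0 kcal/mol for the barrier in free energy (low modes after Grimme, 1 M) above the minimum at the reactant end of the path at ωB97M-V/def2-TZVP//B3LYP-D3(BJ)/def2-SVP in the gas phase came out 1.4 kcal/mol too low, which counts as a hit.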